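The reaction as drawn, with its reacting atoms labelled, is `C[SiH:7](C)[CH2:2]/[CH:8]=[CH:1]/c1cccc(Cl)c1>>C[SiH:7](C)[C@@H:1](c1cccc(Cl)c1)[CH:8]=[CH2:2]`.

As drawn, from left to right, this step is a 1,3-silyl shift of an allylsilane.

What sits on the silicon? Si7 carries two methyl groups and one hydrogen, and its fourth bond goes to C2. The two methyl groups and the hydrogen stay on Si7 on both sides of the arrow.

What sits on the three carbons next to it? C2 is a methylene carbon: it bears two hydrogens and is joined to Si7 and C8. C8 is the middle atom of the chain and bears one hydrogen. C1 bears one hydrogen and a phenyl ring with a chlorine at the meta position. The double bond of the reactant lies between C8 and C1, and it is drawn trans, with C2 and the ring on opposite sides.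

Which bonds change? Two bonds at silicon are involved: Si7-C1 forms and Si7-C2 breaks. Two bonds in the carbon chain are involved as well: C8-C1 drops to a single bond and C2-C8 rises to a double bond. The chain itself stays intact, with C2, C8 and C1 joined in the same sequence. The ring and its chlorine take no part in any of these changes.

What is new in the product? Si7 now stands on C1, which bears silicon, hydrogen, the ring and C8. These are four different groups, so C1 is a stereocentre, drawn as one configuration. C2 is now a terminal methylene end, doubly bonded to C8.

Geometries from B3LYP-D3(BJ)/def2-SVP; on them electronic energies in the gas phase, barriers from the reactant at its lowest located minimum.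

+1.7 kcal/mol: by so much this step's barrier moves from M06-2X/def2-TZVP, 45.6 kcal/mol, to ωB97M-V/def2-TZVP, 47.3 kcal/mol.

In its class, 138 steps computed alike, the same change comes to +1.5 kcal/mol in the median and to between +1.1 kcal/mol and +2.0 kcal/mol in eight of ten: this step lies inside that span.

The barrier at M06-2X/def2-TZVP with the class's median added came within 0.5 kcal/mol of the barrier at ωB97M-V/def2-TZVP in eight of ten or more of these steps: allow for as much on a next step of the class.

For this step the sum is 47.1 kcal/mol and the barrier at ωB97M-V/def2-TZVP 47.3 kcal/mol: 0.2 kcal/mol apart, within the allowance; taken as it is, the barrier at M06-2X/def2-TZVP misses that at ωB97M-V/def2-TZVP by 1.7 kcal/mol; this step is itself among the 138 steps counted.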